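In `CCOC(=O)[C:11]1=[CH:10][C@H:2]2[CH2:1][CH2:8][C@@H:7]1[C:4](C#N)=[C:3]2C#N>>CCOC(=O)[c:11]1[cH:10][cH:2][c:3](C#N)[c:4](C#N)[cH:7]1.[CH2:1]=[CH2:8]` the bonds to be broken are C2-C1 and C7-C8, and the bond to be made double is C8-C1.

As drawn, from left to right, this step is a retro-Diels-Alder loss of an alkene from a bicyclooctadiene to an arene.

What is the reactant? It is a bicyclic diene with two bridgehead carbons, C2 and C7, each bearing one hydrogen. Three bridges of two atoms join them: C1 and C8, both methylene carbons; C10 and C11, joined by a double bond; and C3 and C4, joined by a second double bond.

How do the bridges attach? C2 is bonded to C1, C10 and C3, and C7 is bonded to C8, C11 and C4.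

What sits on the reacting atoms? C11 bears the ethyl ester group, and C10 bears one hydrogen. C3 and C4 each bear a cyano group. C1 and C8 bear two hydrogens each and no other group.

What is new in the products? Ethene leaves, made of C1 and C8. The atoms C2, C10, C11, C7, C4 and C3 stay behind as a closed six-membered arene ring. C2-C10, C2-C3, C11-C7 and C7-C4, single bonds in the reactant, gain double-bond character, and C10-C11 and C4-C3, double bonds in the reactant, become ring bonds of the same kind. C3 and C4 are neighbours bearing their cyano groups, and C11, with the ester group, stands across the ring from C3.

On geometries from B3LYP-D3(BJ)/def2-SVP throughout: electronic energies in the gas phase, with barriers from the reactant at its lowest located minimum. This step's barrier reads 31.9 kcal/mol at B3LYP/def2-SVP and 30.5 kcal/mol at B3LYP-D3(BJ)/def2-SVP, a move by -1.4 kcal/mol. That move has a median of -1.0 kcal/mol in its class (78 steps computed alike) and runs from -1.5 kcal/mol to -0.8 kcal/mol in eight of ten: this step lies inside that span. Add the class's median to a barrier at B3LYP/def2-SVP: in eight of ten or more of these steps the sum lay within 0.5 kcal/mol of the barrier at B3LYP-D3(BJ)/def2-SVP; on a next step of the class allow for as much. Held against this step: the sum, 30.9 kcal/mol, lies 0.4 kcal/mol from the barrier at B3LYP-D3(BJ)/def2-SVP, 30.5 kcal/mol: inside the allowance.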